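`N#CC[C:8]1=[CH:9][C@H:7](c2ccccc2)[O:5][C:6](=O)[CH2:1]1`

Look first at what sits around the ring, and you will find most of the story drawn there. The ring as drawn has six atoms. C7 carries a phenyl group and is bonded to the ring oxygen O5. C6 is the carbonyl carbon, set between O5 and the methylene C1. C8 carries a cyanomethyl group and is double-bonded to C9, which in turn joins C7.

Here is the step as drawn: `N#CC[C:8]1=[CH:9][C@H:7](c2ccccc2)[O:5][C:6](=O)[CH2:1]1>>N#CC[C:8](/[CH:9]=[CH:7]/c1ccccc1)=[CH2:1].O=[C:6]=[O:5]`. The step drawn here, read from left to right, is a retro-hetero-Diels-Alder loss of carbon dioxide from a 3,6-dihydro-2-pyranone to a diene.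

Which bonds have to change? Two bonds break, C1-C6 and C7-O5. C1-C8 rises to a double bond, and so does C9-C7, while C8-C9 drops to a single bond. The carbon and oxygen that leave are C6 and O5, and O5-C6 gains double-bond character.

What would you guess from the drawing alone? The forecaster reasoned that the phenyl group would make the breaking carbon-oxygen bond benzylic. It expected the ring to stabilise positive character at C7. It also expected conjugation of the new diene with the ring to lower the barrier. For the energy of the whole step, the forecaster reasoned that forming carbon dioxide and an extended conjugated system would drive the reaction. It expected the trade of a strong ester carbon-oxygen bond and a carbon-carbon bond for pi bonds to oppose that, but it still expected a downhill step.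

So how high is the barrier? First, the terms: what follows is electronic energy at ωB97M-V/def2-TZVP on geometries from B3LYP-D3(BJ)/def2-SVP in the gas phase wherever nothing else is named, with each barrier counted from the reactant at its lowest located minimum. On that footing the calculation finds a 37.5 kcal/mol barrier in electronic energy above the reactant at its lowest located minimum at ωB97M-V/def2-TZVP//B3LYP-D3(BJ)/def2-SVP in the gas phase. The blind forecast of 32.0 kcal/mol for the barrier in electronic energy above the reactant at its lowest located minimum at ωB97M-V/def2-TZVP//B3LYP-D3(BJ)/def2-SVP in the gas phase lies 5.5 kcal/mol under the calculated value.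

Where do you start counting? Take the other starting point and you have a 36.9 kcal/mol barrier in electronic energy above the minimum at the reactant end of the path at ωB97M-V/def2-TZVP//B3LYP-D3(BJ)/def2-SVP in the gas phase.

Now keep the structures and change the method. Keeping the structures of the saddle point and of the minima on both sides as B3LYP-D3(BJ)/def2-SVP gave them, the barrier in electronic energy above the reactant at its lowest located minimum in the gas phase is 30.4 kcal/mol at B3LYP-D3(BJ)/def2-SVP, 28.5 kcal/mol at B3LYP/6-31G(d), 41.2 kcal/mol at M06-2X/6-31G(d), 36.2 kcal/mol at PBE0-D3(BJ)/def2-SVP and 37.5 kcal/mol at ωB97M-V/def2-TZVP. Take each change against the level that made the geometry, one at a time. Going from B3LYP-D3(BJ)/def2-SVP to B3LYP/6-31G(d)//B3LYP-D3(BJ)/def2-SVP, in electronic energy in the gas phase, lowers the barrier, counted from the reactant at its lowest located minimum, by 1.9 kcal/mol. Next, going from B3LYP-D3(BJ)/def2-SVP to M06-2X/6-31G(d)//B3LYP-D3(BJ)/def2-SVP, in electronic energy in the gas phase, raises the barrier, counted from the reactant at its lowest located minimum, by 10.8 kcal/mol. In the same way, going from B3LYP-D3(BJ)/def2-SVP to PBE0-D3(BJ)/def2-SVP//B3LYP-D3(BJ)/def2-SVP, in electronic energy in the gas phase, raises the barrier, counted from the reactant at its lowest located minimum, by 5.8 kcal/mol.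

And what if you surround the molecule with a continuum? Four such shifts remain. Going from the gas phase to a conductor-like polarizable continuum model of acetonitrile at B3LYP-D3(BJ)/def2-SVP, in electronic energy, lowers the barrier, counted from the reactant at its lowest located minimum, by 4.8 kcal/mol. Beside it, going from the gas phase to the SMD (solvation model based on density) continuum model of acetonitrile at B3LYP-D3(BJ)/def2-SVP, in electronic energy, lowers the barrier, counted from the reactant at its lowest located minimum, by 3.9 kcal/mol. Then, going from the gas phase to a conductor-like polarizable continuum model of toluene at B3LYP-D3(BJ)/def2-SVP, in electronic energy, lowers the barrier, counted from the reactant at its lowest located minimum, by 2.5 kcal/mol. Finally, going from the gas phase to the SMD (solvation model based on density) continuum model of toluene at B3LYP-D3(BJ)/def2-SVP, in electronic energy, lowers the barrier, counted from the reactant at its lowest located minimum, by 1.7 kcal/mol.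

Where does the step lead? The step shows a reaction energy in electronic energy between the minima at the two ends of the path at ωB97M-V/def2-TZVP//B3LYP-D3(BJ)/def2-SVP in the gas phase that comes to -2.3 kcal/mol. The same step has a reaction energy in electronic energy between the minima at the two ends of the path at B3LYP-D3(BJ)/def2-SVP in the gas phase that comes to -5.0 kcal/mol. It ends on a reaction energy in electronic energy between the separate, relaxed molecules of the two sides at ωB97M-V/def2-TZVP//B3LYP-D3(BJ)/def2-SVP in the gas phase that comes to -0.5 kcal/mol. The blind forecast of -10.0 kcal/mol for the reaction energy in electronic energy between the separate, relaxed molecules of the two sides at ωB97M-V/def2-TZVP//B3LYP-D3(BJ)/def2-SVP in the gas phase lies 9.5 kcal/mol under the calculated value.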